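`CC[C:3](C)=[C:4]=O.C[C:1]1=[CH:5]C1`

Student: If I quote a barrier for this ring closure, how far does the number depend on the level I name with it?

Tutor: Let us begin with the bonds. C3-C1 forms and C4-C5 forms. C3-C4 drops to a single bond, and C5-C1 drops to a single bond. The two molecules that meet are `CC[C:3](C)=[C:4]=O` and `C[C:1]1=[CH:5]C1`. C3 carries an ethyl and a methyl group, and C4 carries the oxygen. C1 and C5 are the two doubly bonded carbons of a three-membered ring; C1 carries a methyl group and C5 a hydrogen. In the product `CC[C@:3]1(C)[C:4](=O)[C@H:5]2C[C@@:1]12C` a four-membered ring of C3, C4, C5 and C1 shares its C5-C1 edge with the three-membered ring, and the carbonyl group stays on C4.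

The saddle point and the minima on both sides were optimised at B3LYP-D3(BJ)/def2-SVP; each other level is a single point on those structures. A word on conventions comes before any energy: barriers are counted from the separated molecules; unless something else is named they are given in electronic energy, in the gas phase, at B3LYP-D3(BJ)/def2-SVP.

How high is the climb at the level of the geometries, and what does the ring closure give back? The calculation finds a barrier in electronic energy above the separated molecules at B3LYP-D3(BJ)/def2-SVP in the gas phase that comes to 19.1 kcal/mol. Across the whole step it has a reaction energy of -53.4 kcal/mol in electronic energy between the separate, relaxed molecules of the two sides at B3LYP-D3(BJ)/def2-SVP in the gas phase.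

What happens when the name of the level changes? Take the basis sets under the same functional as the opening pair. Going from B3LYP-D3(BJ)/def2-SVP to B3LYP-D3(BJ)/6-31G(d)//B3LYP-D3(BJ)/def2-SVP, in electronic energy in the gas phase, lowers the barrier, counted from the separated molecules, by 1.1 kcal/mol. Going from B3LYP-D3(BJ)/def2-SVP to B3LYP-D3(BJ)/def2-TZVP//B3LYP-D3(BJ)/def2-SVP, in electronic energy in the gas phase, raises the barrier, counted from the separated molecules, by 2.5 kcal/mol. For the reaction energy, the second of these comes with a reaction energy of -46.5 kcal/mol in electronic energy between the separate, relaxed molecules of the two sides at B3LYP-D3(BJ)/def2-TZVP//B3LYP-D3(BJ)/def2-SVP in the gas phase.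

Next come the levels with other functionals. Going from B3LYP-D3(BJ)/def2-SVP to M06-2X/6-31G(d)//B3LYP-D3(BJ)/def2-SVP, in electronic energy in the gas phase, raises the barrier, counted from the separated molecules, by 3.0 kcal/mol. Going from B3LYP-D3(BJ)/def2-SVP to PBE0-D3(BJ)/def2-TZVP//B3LYP-D3(BJ)/def2-SVP, in electronic energy in the gas phase, moves the barrier, counted from the separated molecules, by 0.4 kcal/mol, which counts as about the same. Going from B3LYP-D3(BJ)/def2-SVP to ωB97X-D/def2-TZVP//B3LYP-D3(BJ)/def2-SVP, in electronic energy in the gas phase, raises the barrier, counted from the separated molecules, by 5.2 kcal/mol. The reaction energy computed with that last name is a reaction energy of -54.4 kcal/mol in electronic energy between the separate, relaxed molecules of the two sides at ωB97X-D/def2-TZVP//B3LYP-D3(BJ)/def2-SVP in the gas phase.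

Which number do you then write down? One with its level beside it, and here is the whole row for this saddle point: keeping the structures of the saddle point and of the minima on both sides as B3LYP-D3(BJ)/def2-SVP gave them, the barrier in electronic energy above the separated molecules in the gas phase is 19.1 kcal/mol at B3LYP-D3(BJ)/def2-SVP, 17.9 kcal/mol at B3LYP-D3(BJ)/6-31G(d), 21.5 kcal/mol at B3LYP-D3(BJ)/def2-TZVP, 22.1 kcal/mol at M06-2X/6-31G(d), 18.7 kcal/mol at PBE0-D3(BJ)/def2-TZVP and 24.3 kcal/mol at ωB97X-D/def2-TZVP.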